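What happens to the bonds in the step `C/[CH:8]=[C:1](/C)[CH:3](O)[OH:4]>>C[CH:8]([OH:4])/[C:1](C)=[CH:3]/O`, how far and which way is its barrier corrected, and what margin belongs to a further step of its class?

The bonds change in a ring of four reacting atoms at the saddle point: C8, C1, C3 and O4. A class here gathers steps in which the same bonds change; in this step a carbon-oxygen bond forms, a carbon-oxygen bond breaks, a carbon-carbon single bond becomes a double bond and a carbon-carbon double bond becomes a single bond; its fellow members are steps that start from one molecule, from two public data sets, recomputed here. Membership goes by the changing bonds and by which of them share an atom, not by what else the molecule bears; the largest member has 10 non-hydrogen atoms.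

The reactant is one neutral molecule, an open chain of four carbons: a methyl group, C8, C1 and C3, with a further methyl group on C1. C8 and C1 are joined by a double bond. C8 bears a hydrogen beside its methyl group, C1 bears no hydrogen, and C3 is a saturated carbon holding a hydrogen and two hydroxyl groups, one of them the group of O4. O4 carries one hydrogen, is attached to C3 alone, and stands three bonds from C8 along the chain, through C3 and C1. In the step, C8-O4 forms and C3-O4 breaks, with O4 keeping its hydrogen, while C8-C1 drops to a single bond and C1-C3 rises to a double bond. The product is an enol: the new double bond C1-C3 has a hydroxyl group and a hydrogen on C3, and C8, now saturated, bears O4 as a secondary alcohol.

Measured from the minimum at the reactant end of the path, the two barriers share one level, B3LYP-D3(BJ)/def2-SVP, which also gave geometries and harmonic frequencies; the gas counts as ideal, 1 atm, 298.15 K; in this class one molecule passes through the saddle point. Zero-point energy, thermal enthalpy and entropy all change on the way up; the first two changes, and minus the temperature times the third, make the electronic barrier a free energy of activation. In electronic energy the barrier is 65.6 kcal/mol, in free energy 63.8 kcal/mol: this step's correction comes to -1.8 kcal/mol. 284 of this class's steps give a median correction of -2.2 kcal/mol; their middle four fifths span -3.3 kcal/mol to -0.7 kcal/mol; the step told here lies inside that range. A margin of 1.5 kcal/mol around the electronic barrier less 2.2 kcal/mol took in at least four in five of these steps: keep it for a further step. Here: 63.4 kcal/mol with the median correction, 63.8 kcal/mol by the calculation: 0.4 kcal/mol apart, inside the margin.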